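`C1CCC(/[CH:5]=[S+:2]/[O-:4])C1.C[C:8]#[C:7]Br`

The bonds change in a ring of five atoms at the transition state: C5, S2, O4, C8 and C7. I write the step down and walk around that ring: `C1CCC(/[CH:5]=[S+:2]/[O-:4])C1.C[C:8]#[C:7]Br>>C[C:8]1=[C:7](Br)[C@@H:5](C2CCCC2)[S:2][O:4]1`. As drawn, from left to right, this step is a 1,3-dipolar cycloaddition of a sulfine (a thiocarbonyl oxide) to an alkyne. I start at C5. It carries one hydrogen and the cyclopentyl ring, and it is double-bonded to S2. S2 has the formal plus charge. O4, bonded to S2, has the formal minus charge. On the alkyne, C7 carries bromine, C8 carries the methyl group, and a triple bond joins them. Now the changes. C5-C7 forms. O4-C8 forms. C5-S2 drops to a single bond. C7-C8 drops to a double bond.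

One saddle point stands behind all of this. How high is it? Which number do I call its barrier? How far does that number move from one kind of energy to the next? What do other levels give on the same geometries?

I fix my convention before I quote anything. Unless something else is named, an energy here is an electronic energy at ωB97M-V/def2-TZVP on geometries from B3LYP-D3(BJ)/def2-SVP in the gas phase, and a barrier is counted from the separated molecules. I begin with the bare electronic energy, where the calculation gives a barrier in electronic energy above the separated molecules at ωB97M-V/def2-TZVP//B3LYP-D3(BJ)/def2-SVP in the gas phase that comes to 20.5 kcal/mol. Zero-point energy is my next stop, and there I have a barrier in electronic energy with zero-point energy above the separated molecules at ωB97M-V/def2-TZVP//B3LYP-D3(BJ)/def2-SVP in the gas phase that comes to 21.6 kcal/mol. Enthalpy comes next, with a barrier in enthalpy above the separated molecules at ωB97M-V/def2-TZVP//B3LYP-D3(BJ)/def2-SVP in the gas phase that comes to 21.0 kcal/mol.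

The free energy of activation is the gap in free energy between the saddle point and the separated molecules, and a rate constant depends on it. For this step I write down a barrier in free energy (harmonic, 1 atm) above the separated molecules at ωB97M-V/def2-TZVP//B3LYP-D3(BJ)/def2-SVP in the gas phase that comes to 34.4 kcal/mol. Now I change the treatment of the low modes, and I have a barrier in free energy (low modes after Grimme, 1 atm) above the separated molecules at ωB97M-V/def2-TZVP//B3LYP-D3(BJ)/def2-SVP in the gas phase that comes to 34.7 kcal/mol. Now I change the standard state, and I note a barrier in free energy (harmonic, 1 M) above the separated molecules at ωB97M-V/def2-TZVP//B3LYP-D3(BJ)/def2-SVP in the gas phase that comes to 32.5 kcal/mol. With both changes in place, I note a barrier in free energy (low modes after Grimme, 1 M) above the separated molecules at ωB97M-V/def2-TZVP//B3LYP-D3(BJ)/def2-SVP in the gas phase that comes to 32.8 kcal/mol.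

That finishes the kinds of energy. I go back to the electronic energy and vary the level. Keeping the structures of the saddle point and of the minima on both sides as B3LYP-D3(BJ)/def2-SVP gave them, the barrier in electronic energy above the separated molecules in the gas phase is 9.6 kcal/mol at B3LYP-D3(BJ)/def2-SVP, 9.8 kcal/mol at B3LYP-D3(BJ)/6-31G(d), 21.5 kcal/mol at M06-2X/def2-TZVP, 16.0 kcal/mol at ωB97X-D/def2-SVP and 20.5 kcal/mol at ωB97M-V/def2-TZVP. I hold each one against the level of the geometries. Taking them one at a time, in electronic energy in the gas phase, the change from B3LYP-D3(BJ)/def2-SVP to B3LYP-D3(BJ)/6-31G(d)//B3LYP-D3(BJ)/def2-SVP moves the barrier, counted from the separated molecules, by 0.2 kcal/mol, which counts as about the same. Next, in electronic energy in the gas phase, the change from B3LYP-D3(BJ)/def2-SVP to ωB97X-D/def2-SVP//B3LYP-D3(BJ)/def2-SVP raises the barrier, counted from the separated molecules, by 6.4 kcal/mol. Then, in electronic energy in the gas phase, the change from B3LYP-D3(BJ)/def2-SVP to M06-2X/def2-TZVP//B3LYP-D3(BJ)/def2-SVP raises the barrier, counted from the separated molecules, by 12.0 kcal/mol.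

One thing remains: where the step leads. The step ends with a reaction energy in electronic energy between the minima at the two ends of the path at ωB97M-V/def2-TZVP//B3LYP-D3(BJ)/def2-SVP in the gas phase that comes to -55.5 kcal/mol. It also shows a reaction energy in electronic energy between the minima at the two ends of the path at B3LYP-D3(BJ)/def2-SVP in the gas phase that comes to -64.1 kcal/mol.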